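`CC(=O)O[C:6]([CH:9]=[CH2:8])=[CH2:3].C[N:1]=[O:5]>>CC(=O)O[C:6]1=[CH:9][CH2:8][O:5][N:1](C)[CH2:3]1`

`CO[C:6]([CH:9]=[CH2:8])=[CH2:3].C[N:1]=[O:5]>>CO[C:6]1=[CH:9][CH2:8][O:5][N:1](C)[CH2:3]1`

Each of the two reactions drawn here, read from left to right, is a hetero-Diels-Alder reaction of a diene with a heterodienophile.

The acetoxy member and the methoxy member use the same partner, nitrosomethane, with its methyl group on N1 and a double bond between N1 and O5. The other partner in each is a butadiene, the four-carbon chain C3, C6, C9, C8, with double bonds C3-C6 and C9-C8 at its two ends. The drawing reads alike for both members: C3-N1 forms and C8-O5 forms, so the nitrogen ends up on one end of the diene and the oxygen on the other. C3-C6 drops to a single bond, C9-C8 drops to a single bond, N1-O5 drops to a single bond, and C6-C9 rises to a double bond. No two atoms joined at the start come apart in either drawing. The one change sits on the diene: the acetoxy member has an acetoxy group on C6, the methoxy member a methoxy group there, each joined through its oxygen. C6 takes on no new partner itself, but it is bonded directly to C3, which gains the new bond to nitrogen. Each product is a six-membered ring of C3, N1, O5, C8, C9 and C6, with nitrogen and oxygen side by side, the methyl group on N1, and one double bond, C6-C9, with the changed group on its C6 end.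

One set of geometries, from B3LYP-D3(BJ)/def2-SVP, serves both levels; both members' barriers are counted from the separated molecules; a gap is called only where it is larger than 1.0 kcal/mol; electronic energy and the gas phase apply to every barrier here.

At B3LYP/def2-SVP the calculation gives 9.7 kcal/mol for the acetoxy member and 11.5 kcal/mol for the methoxy member: the two lie 1.8 kcal/mol apart, and the acetoxy member has the lower barrier.

The acetoxy member's barrier stands at 3.3 kcal/mol and the methoxy member's at 5.0 kcal/mol at B3LYP-D3(BJ)/def2-SVP; between the two lies a gap of 1.7 kcal/mol, the acetoxy member being the lower.

The acetoxy member's barrier moves by -6.4 kcal/mol from B3LYP/def2-SVP to B3LYP-D3(BJ)/def2-SVP, the methoxy member's by -6.5 kcal/mol; with its sign, as the methoxy member's barrier less the acetoxy member's, the gap reads +1.8 kcal/mol and then +1.7 kcal/mol: a move of 0.1 kcal/mol.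

For the 509 pairs counted in this class, which 516 reactions make up, a gap moves by 0.3 kcal/mol in the median where a barrier moves by 7.2 kcal/mol (sizes alone), and by 0.8 kcal/mol or less in eight pairs of ten; of the 349 pairs whose gap is called at B3LYP/def2-SVP, the order at B3LYP-D3(BJ)/def2-SVP is the same in 322, the reverse in 2 and too close to call in 25; the count takes in this pair too.

As for a further pair of this class, what the gap is at B3LYP/def2-SVP serves as the estimate at B3LYP-D3(BJ)/def2-SVP, and eight of ten stay within 0.8 kcal/mol of that; against a gap's 0.3 kcal/mol, a barrier's own median move is 7.2 kcal/mol: twice as much or more; what is counted is what the change of level does to a pair's gap, not the error of either level.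

This pair's gap moves by 0.1 kcal/mol, within the allowance of 0.8 kcal/mol; the pair's order holds: the acetoxy member has the lower barrier at B3LYP/def2-SVP and at B3LYP-D3(BJ)/def2-SVP.

How often such an estimate holds was counted on some computed cases of the class; for further cases it may hold less often.

B3LYP-D3(BJ)/def2-SVP puts the barriers too low: on the same geometries ωB97M-V/def2-TZVP gives 12.1 kcal/mol for the acetoxy member and 15.1 kcal/mol for the methoxy member.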